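In `O=[N+]([O-])c1ccc(/[C:3]([CH3:5])=[CH:9]/[CH:2]=[O:6])cc1>>O=[N+]([O-])c1ccc([C:3](=[CH2:5])/[CH:9]=[CH:2]\[OH:6])cc1`, H5-O6 has to be made and H5-C5 has to be broken. As drawn, from left to right, this step is a [1,5] sigmatropic shift of hydrogen from a methyl group, cis to the carbonyl group, to the oxygen of an enone or enal, giving a dienol. The reactant `O=[N+]([O-])c1ccc(/[C:3]([CH3:5])=[CH:9]/[CH:2]=[O:6])cc1` is an enal whose chain of reacting atoms runs from the carbonyl oxygen O6 through C2, C9 and C3 to C5. C2 is the aldehyde carbon and bears one hydrogen, and C9 also bears one hydrogen. C3 is joined to C9 by the double bond and bears two further groups: the methyl carbon C5, which carries three hydrogens, H5 among them, and a benzene ring with a nitro group para to C3. Along the chain, C5-C3 rises to a double bond, C3-C9 drops to a single bond, C9-C2 rises to a double bond, and C2-O6 drops to a single bond. New in the product `O=[N+]([O-])c1ccc([C:3](=[CH2:5])/[CH:9]=[CH:2]\[OH:6])cc1` are the hydroxyl group on C2, which holds H5, and the terminal methylene at C5. Both barriers are electronic energies in the gas phase, counted from the reactant at its lowest located minimum, on geometries from B3LYP-D3(BJ)/def2-SVP. At B3LYP-D3(BJ)/def2-SVP this step's barrier is 27.9 kcal/mol, at ωB97M-V/def2-TZVP 29.9 kcal/mol: a move by +2.0 kcal/mol. In its class 225 steps are computed alike, median move +2.9 kcal/mol; between +2.1 kcal/mol and +3.7 kcal/mol fall eight of ten moves: this step lies under the lower end of that span. The barrier at ωB97M-V/def2-TZVP of a next step computed alike is estimated by its barrier at B3LYP-D3(BJ)/def2-SVP with the class's median added, give or take 0.8 kcal/mol: in eight of ten cases or more a counted step stayed within the allowance. If nothing is added, this step's barrier at B3LYP-D3(BJ)/def2-SVP is 2.0 kcal/mol off the one at ωB97M-V/def2-TZVP; the median puts the sum at 30.8 kcal/mol, a distance of 0.9 kcal/mol: outside the allowance. This step belongs to the 225 steps counted.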